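Let us look at what sits around the reacting atoms in `[H]/N=[C:2](\[NH:7]O)[N:6](N)[CH:5]=C`. C2 carries three nitrogens: a terminal imine nitrogen with its hydrogen, joined by a double bond, then N7 and N6, each joined by a single bond. N7 bears a hydroxy group. N6 bears an amino group and, through C5, a vinyl group.

Now we write the whole step on the board: `[H]/N=[C:2](\[NH:7]O)[N:6](N)[CH:5]=C>>N=[C:2]=[N:6]N.C=[CH:5][NH:7]O`. We read the changes off the two sides. N7-C5 forms, N6-C5 breaks, N7-C2 breaks, and N6-C2 rises to a double bond. The vinyl group has travelled from N6 to N7, and the hydroxy-bearing nitrogen has left C2 with it. At the saddle point the reacting atoms form a ring of four atoms: C2, N6, C5 and N7.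

We found the saddle point and the minima on both sides by optimising at B3LYP-D3(BJ)/def2-SVP, and each further level is a single point on those structures. How high is this barrier at each level, and how far do the other levels stand from the level of the geometry? Before any energy, our convention: the level is B3LYP-D3(BJ)/def2-SVP in the gas phase and the energies are given in electronic energy, unless something else is named; a barrier is counted from the minimum at the reactant end of the path.

For the four-membered saddle point, the calculation gives a barrier of 72.6 kcal/mol in electronic energy above the minimum at the reactant end of the path at B3LYP-D3(BJ)/def2-SVP in the gas phase. Taking the next level, we write down a barrier of 70.7 kcal/mol in electronic energy above the minimum at the reactant end of the path at M06-2X/def2-TZVP//B3LYP-D3(BJ)/def2-SVP in the gas phase. The third level brings us to a barrier of 69.8 kcal/mol in electronic energy above the minimum at the reactant end of the path at ωB97M-V/def2-TZVP//B3LYP-D3(BJ)/def2-SVP in the gas phase.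

What about the two ends of the path? Here we start with a 27.1 kcal/mol reaction energy in electronic energy between the minima at the two ends of the path at B3LYP-D3(BJ)/def2-SVP in the gas phase. Beside it we put a 26.7 kcal/mol reaction energy in electronic energy between the minima at the two ends of the path at M06-2X/def2-TZVP//B3LYP-D3(BJ)/def2-SVP in the gas phase. The last entry in this row is a 26.3 kcal/mol reaction energy in electronic energy between the minima at the two ends of the path at ωB97M-V/def2-TZVP//B3LYP-D3(BJ)/def2-SVP in the gas phase.

Back to the barrier, and to the distance of each single point from the geometry's own level. We take the same order as before: going from B3LYP-D3(BJ)/def2-SVP to M06-2X/def2-TZVP//B3LYP-D3(BJ)/def2-SVP, in electronic energy in the gas phase, lowers the barrier, counted from the minimum at the reactant end of the path, by 1.9 kcal/mol. On the board, the final line goes beneath it: going from B3LYP-D3(BJ)/def2-SVP to ωB97M-V/def2-TZVP//B3LYP-D3(BJ)/def2-SVP, in electronic energy in the gas phase, lowers the barrier, counted from the minimum at the reactant end of the path, by 2.8 kcal/mol.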